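`[CH2:2]=[N+:7]=[N-:1].FC(F)[C:8]#[CH:3]`

What does one methyl group on C2 do to this cycloaddition? Here is the parent reaction, the hydrogen member: `[CH2:2]=[N+:7]=[N-:1].FC(F)[C:8]#[CH:3]>>FC(F)[C:8]1=[CH:3][CH2:2][N:7]=[N:1]1`. Read it with me. C2 is the carbon end of `[CH2:2]=[N+:7]=[N-:1]`, while C3 and C8 are the two carbons of the triple bond in `[CH:3]#[C:8]C(F)F`, with the difluoromethyl group on C8. Two bonds form, C2-C3 and N1-C8, and a ring of five atoms closes.

Now make the one change. The methyl member starts from `C[CH:2]=[N+:7]=[N-:1]`, where a methyl group replaces a hydrogen on C2. Where does that group sit relative to the reacting atoms? Directly on C2, an atom that gains a bond. The other partner stays as it was.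

That leaves three open questions for you. Does the barrier move? Do the new bonds look different at the transition state? Does the step end somewhere else?

Take the barrier to begin with. Here is our convention for energies: unless the sentence names something else, read every energy as electronic energy at ωB97M-V/def2-TZVP on geometries from B3LYP-D3(BJ)/def2-SVP in the gas phase and every barrier as measured from the separated molecules. In the calculation, from the hydrogen member to the methyl member the barrier in electronic energy above the separated molecules at ωB97M-V/def2-TZVP//B3LYP-D3(BJ)/def2-SVP in the gas phase goes down by 2.7 kcal/mol, from 12.8 kcal/mol to 10.1 kcal/mol.

Now look at the transition states, and one definition comes in here: by bond order is meant the Wiberg bond order in the IAO basis, at B3LYP-D3(BJ)/def2-SVP. Start at C2, the carbon carrying the change: how long is C2-C3, and how much of its change in bond order has it made? Then go across to the other new bond: what about N1-C8? Setting the optimised structures side by side, the two members are about the same in the C2-C3 distance, the N1-C8 distance, the share of its change in bond order that C2-C3 has made and the share of its change in bond order that N1-C8 has made, all at the transition state. And where on the path does the saddle point lie? The transition state is early in both members.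

Where does each step end? Both end in the ring of five atoms, and the calculation finds that the reaction energy in electronic energy between the separate, relaxed molecules of the two sides at ωB97M-V/def2-TZVP//B3LYP-D3(BJ)/def2-SVP in the gas phase for the methyl member, -62.6 kcal/mol, is lower than that for the hydrogen member, -60.7 kcal/mol.

Take one more look at the barriers, now on the method that supplied the geometries. The computed result there is that the barrier in electronic energy above the separated molecules at B3LYP-D3(BJ)/def2-SVP in the gas phase for the hydrogen member, 9.6 kcal/mol, is higher than that for the methyl member, 7.2 kcal/mol.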